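Let us begin with what the forecaster had in hand: the drawn structures, the list of bonds that change, the level and the medium. What was missing? Every computed length, every bond order, every energy. Here is the reaction with its labels: `CC(=O)[N-:5][N+:4](C)=[CH2:8].N#C[CH:7]=[CH2:2]>>CC(=O)[N:5]1[N:4](C)[CH2:8][C@@H:7](C#N)[CH2:2]1`. To fix the names, partner A is `[CH2:8]=[N+:4](C)[N-:5]C(C)=O`, which bears N4, N5 and C8, and partner B is `[CH2:2]=[CH:7]C#N`, which bears C2 and C7. You can read the rest off the drawing. In partner A the chain runs from the methylene carbon C8 through the positively charged N4, which carries a methyl group, to the negatively charged N5, which carries the acetyl group. In partner B the cyano group stands on C7, and C2 is the methylene end. C8-C7 forms and N5-C2 forms, so a five-membered ring closes in the product.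

How did the reasoning go from there? The forecaster reasoned that N5 is the nucleophilic end of partner A. It thought of C2 as the electrophilic end of partner B, since the cyano group should pull electron density away from that carbon. The contact of these two atoms was therefore expected to be the more developed one at the saddle point, and its distance was expected to be clearly the shorter of the two. The contact of C8 with C7 should remain long. On the climb, the forecaster argued that the chain of partner A is already bent, so that the bending cost should stay small and the barrier, counted from the complex, should be low to moderate. On the position, the forecaster pictured both new bonds as inside van der Waals contact yet still away from their final lengths, and it concluded that the saddle point should be central.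

Now to the optimised saddle point, which has the endo shape. What does the carbon-carbon contact look like? The geometry has C8-C7 at 2.39 Å at the transition state, and the forecast of 2.32 Å for C8-C7 was 0.07 Å too short, which counts as a hit. Then the contact of nitrogen and carbon: you find N5-C2 at 2.09 Å. The forecast of 2.08 Å for N5-C2 was 0.01 Å too short, which counts as a hit. For scale, the finished ring shows C8-C7 at 1.56 Å at the product end of the path and N5-C2 at 1.47 Å.

How high is the climb? A convention comes before any energy: barriers are counted from the complex of the two partners; unless something else is named they are given in electronic energy, in the gas phase, at ωB97M-V/def2-TZVP//B3LYP-D3(BJ)/def2-SVP. You may ask what the two molecules pay to reach their shapes at the saddle point. The calculation finds 11.9 kcal/mol of electronic energy to distort partner A into its transition-state shape at B3LYP-D3(BJ)/def2-SVP in the gas phase. Beside it stands 6.6 kcal/mol of electronic energy to distort partner B into its transition-state shape at B3LYP-D3(BJ)/def2-SVP in the gas phase. Against these two costs stands an electronic interaction energy of -17.8 kcal/mol between the two distorted partners at the transition state at B3LYP-D3(BJ)/def2-SVP in the gas phase. The climb itself comes out as a barrier of 7.8 kcal/mol in electronic energy above the complex of the two partners at ωB97M-V/def2-TZVP//B3LYP-D3(BJ)/def2-SVP in the gas phase. On this quantity, the blind forecast of 11.5 kcal/mol for the barrier in electronic energy above the complex of the two partners at ωB97M-V/def2-TZVP//B3LYP-D3(BJ)/def2-SVP in the gas phase was 3.7 kcal/mol too high. Beyond the saddle point lies the product, with a reaction energy in electronic energy between the minima at the two ends of the path at ωB97M-V/def2-TZVP//B3LYP-D3(BJ)/def2-SVP in the gas phase that comes to -41.1 kcal/mol.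

One question remains: where along the path does the saddle point stand? For that you need bond orders, and a word on what they mean here: charges are IAO charges and bond orders are Wiberg bond orders in the IAO basis, at B3LYP-D3(BJ)/def2-SVP. Bond by bond, C8-C7 stands at 26% of its change in bond order at the transition state, and N5-C2 stands at 36% of its change in bond order. On average the two forming bonds stand at 31% of their change in bond order. As to the path, the path runs in one stage. Concerning the position, the blind forecast that the transition state would be central does not hold: the saddle point is early.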